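`C1CC1[C:7](=[CH2:2])[CH2:1][S:9][C:8]#[N:5]`

Six atoms form the ring in which the bonds change at the transition state: S9, C1, C7, C2, N5 and C8. The step as drawn is `C1CC1[C:7](=[CH2:2])[CH2:1][S:9][C:8]#[N:5]>>C1CC1[C:7]([CH2:2][N:5]=[C:8]=[S:9])=[CH2:1]`. The step drawn here, read from left to right, is a [3,3]-sigmatropic rearrangement of an allylic cyanate or thiocyanate to an isocyanate or isothiocyanate.

In the reactant, S9 is bonded to the methylene carbon C1 and to the cyano carbon C8, which carries N5 through a triple bond, and C7, the carbon that bears the cyclopropyl ring, is doubly bonded to C2. In the product, N5 is bonded to C2, C8 stands between N5 and S9 with a double bond to each, and C7 is doubly bonded to C1. Two bonds therefore define the step: N5-C2 forms and S9-C1 breaks. Around the ring the drawn orders shift as well: C7-C2 drops to a single bond, C1-C7 rises to a double bond, C8-S9 rises to a double bond, and N5-C8 drops from a triple to a double bond. The carbons C1 and C2 thus trade roles, one leaving sulfur to become an alkene end and the other passing from an alkene end to a carbon on nitrogen. The cyclopropyl ring is drawn the same on both sides. The drawing leaves open how high the path climbs, where its transition state lies and how the two drawn changes are timed.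

Two conventions apply from here on: energies are given in electronic energy at B3LYP-D3(BJ)/def2-SVP in the gas phase, unless something else is named, and a barrier is counted from the minimum at the reactant end of the path, and by bond order is meant the Wiberg bond order in the IAO basis.

The atoms to watch along the path are N5 and C2, and S9 and C1: at 2% of the stretch of the path in which the bonds change the electronic energy at B3LYP-D3(BJ)/def2-SVP in the gas phase is 5.9 kcal/mol above the minimum at the reactant end of the path, with N5-C2 at 2.79 Å (bond order 0.02), S9-C1 at 1.97 Å (0.85). Where does the transition state lie? The transition state comes at 48% of the stretch of the path in which the bonds change. The two forming and breaking bonds have made 48% of their change in bond order at the transition state, on average: by that measure (under 40% early, over 60% late) it is central; where it lies on the way, in per cent of the stretch, is another measure. How high does it stand? The calculation gives an 18.6 kcal/mol barrier above the minimum at the reactant end of the path, in electronic energy at B3LYP-D3(BJ)/def2-SVP in the gas phase. Beside it stands a 27.0 kcal/mol barrier above the minimum at the reactant end of the path, in electronic energy at ωB97M-V/def2-TZVP//B3LYP-D3(BJ)/def2-SVP in the gas phase.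

Which of the two bonds has come further at that point? At the transition state, S9-C1 is further along than N5-C2. Do N5-C2 and S9-C1 change together, or one after the other? Along the path S9-C1 changes before N5-C2. In numbers, S9-C1 reaches half of its change at 37% of the stretch of the path in which the bonds change, and N5-C2 reaches half of its change at 60% of that stretch.

Now N5 and C2, and S9 and C1, once more: at 75% of the stretch of the path in which the bonds change the electronic energy at B3LYP-D3(BJ)/def2-SVP in the gas phase is 8.6 kcal/mol above the minimum at the reactant end of the path, with N5-C2 at 1.66 Å (bond order 0.77), S9-C1 at 2.82 Å (0.08). From the point at 75% of that stretch the energy has 19.3 kcal/mol yet to fall to the minimum at the product end of the path. For the whole step the calculation finds a -10.7 kcal/mol reaction energy between the minima at the two ends of the path, in electronic energy at B3LYP-D3(BJ)/def2-SVP in the gas phase. B3LYP-D3(BJ)/def2-SVP puts this step's reaction energy too low: on the same geometries ωB97M-V/def2-TZVP gives -2.9 kcal/mol.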